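`C[C:8](=[C:6]=O)/[N:5]=[C:3](\C)N`

Let us start with the bonds. One new bond is needed: C3-C6 forms, joining the amidine carbon C3 to the ketene carbon C6. Three bonds of the chain between these ends change with it. C8-C6 drops to a single bond, C8-N5 rises to a double bond, and C3-N5 drops to a single bond. We write the reactant as `C[C:8](=[C:6]=O)/[N:5]=[C:3](\C)N` and the product as `C[C:8]1=[N:5][C:3](C)(N)[C:6]1=O`. In the reactant the chain runs C6, C8, N5, C3, with a methyl group on C8, a methyl group and an amino group on C3, and the ketene oxygen on C6. At the saddle point the reacting atoms C3, N5, C8 and C6 form a ring of four atoms.

So much we read from the drawing. What we cannot read from it is the height of the climb, and that is a number which always belongs to some level. Before we write any energy on the board we fix our convention: the level is B3LYP-D3(BJ)/def2-SVP in the gas phase and the energies are given in electronic energy, unless something else is named; a barrier is counted from the minimum at the reactant end of the path. The saddle point and the minima on both sides were optimised there, and the other levels are single points on those structures.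

How high is the barrier at the level of the geometries? For this closure the calculation gives a barrier of 30.6 kcal/mol in electronic energy above the minimum at the reactant end of the path at B3LYP-D3(BJ)/def2-SVP in the gas phase.

What happens when we take the dispersion term away and keep everything else? Now we find a barrier of 30.8 kcal/mol in electronic energy above the minimum at the reactant end of the path at B3LYP/def2-SVP//B3LYP-D3(BJ)/def2-SVP in the gas phase. Put as a shift, at B3LYP-D3(BJ)/def2-SVP, in electronic energy, the D3(BJ) dispersion term moves the barrier, counted from the minimum at the reactant end of the path, by 0.2 kcal/mol, which counts as about the same.

Next we change both the functional and the basis set. How far does the number move? Here the calculation gives a barrier of 34.6 kcal/mol in electronic energy above the minimum at the reactant end of the path at M06-2X/def2-TZVP//B3LYP-D3(BJ)/def2-SVP in the gas phase. Against our starting level, going from B3LYP-D3(BJ)/def2-SVP to M06-2X/def2-TZVP//B3LYP-D3(BJ)/def2-SVP, in electronic energy in the gas phase, raises the barrier, counted from the minimum at the reactant end of the path, by 4.0 kcal/mol.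

One level remains on our board, with the same basis set as the one just used. For the same closure of C3 onto C6 the calculation gives a barrier of 31.7 kcal/mol in electronic energy above the minimum at the reactant end of the path at ωB97M-V/def2-TZVP//B3LYP-D3(BJ)/def2-SVP in the gas phase.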